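`CC(=O)/[CH:1]=[N+:9](/C)[CH2-:7].N#C/[CH:5]=[CH:4]/C#N`

Bonds to make here: C1-C5 and C7-C4, in this reaction: `CC(=O)/[CH:1]=[N+:9](/C)[CH2-:7].N#C/[CH:5]=[CH:4]/C#N>>CC(=O)[C@@H:1]1[N:9](C)[CH2:7][C@@H:4](C#N)[C@@H:5]1C#N`. No bond breaks outright. C5-C4 drops to a single bond, and C7-N9 stands as a single line on both sides of the arrow as drawn.

Start with the left partner, `CC(=O)/[CH:1]=[N+:9](/C)[CH2-:7]`. Three atoms do the work: C1, N9 and C7. C7 is a methylene end with a formal minus charge. N9 has a formal plus charge, carries a methyl group and is double-bonded to C1. C1 has one hydrogen and the acetyl group.

Now the other partner, `N#C/[CH:5]=[CH:4]/C#N`. This is an alkene: C5 and C4 each have one hydrogen and one cyano group, and the two cyano groups are trans across the double bond as drawn.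

What has to meet what? C1 has to find C5, and C7 has to find C4. Each end of the three-atom unit takes one alkene carbon, so a ring closes.

Walk round that ring in the product, `CC(=O)[C@@H:1]1[N:9](C)[CH2:7][C@@H:4](C#N)[C@@H:5]1C#N`: C1, N9, C7, C4, C5, and back to C1. That makes five ring atoms, four carbons and one nitrogen. N9 now has three single bonds and no formal charge, and it keeps its methyl group. The acetyl group stays on C1, and the cyano groups stay on C5 and C4, with the carbonyl and the two nitrile triple bonds drawn unchanged. C1, C4 and C5 each carry a stereo mark in the drawn product. Neither formal charge of the left partner is left in the product.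

At the saddle point of this step, the acetyl carbonyl group is s-cis to the reacting C1-N9 double bond beside it.

Each number in a solvent rests on single points at the gas-phase geometries, in electronic energy at B3LYP-D3(BJ)/def2-SVP, and is set against the gas phase; the barrier is counted from the complex of the two partners; up to 0.5 kcal/mol counts as about the same.

The calculation gives a barrier of 3.1 kcal/mol in the gas phase.

In acetonitrile the conductor-like model lowers the barrier by 0.7 kcal/mol and SMD lowers it by 1.0 kcal/mol.

In toluene the conductor-like model lowers the barrier by 0.4 kcal/mol and SMD lowers it by 0.3 kcal/mol: both count as about the same as in the gas phase.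

In the conductor-like model the barrier comes out about the same in acetonitrile and in toluene: 0.3 kcal/mol apart.

The charges are IAO charges.

C1 is the carbon bearing the acetyl group, N9 the nitrogen bearing the methyl group, C7 the methylene end, and C5 and C4 the alkene carbons with a cyano group each; at these atoms C1-C5 and C7-C4 form and C5-C4 drops to a single bond.

Signs aside, the labelled atoms bear about as much charge at the transition state as at the reactant end of the path: within 0.10 e.

Of every 100 of the 8,461 steps computed alike whose labelled atoms bear about as much charge, signs aside, at the transition state, within 0.10 e, acetonitrile in the conductor-like model lowers the barrier in 54, leaves it about the same in 33 and raises it in 13: this step is one of the 54 with the lower barrier; in SMD acetonitrile lowers this step's barrier.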